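`O=[C:3]1[NH:5][CH2:4][C@@H:6]1O`

C6-C3 breaks, C4-N5 breaks, C6-C4 rises to a double bond and N5-C3 rises to a double bond in the reaction `O=[C:3]1[NH:5][CH2:4][C@@H:6]1O>>O=[C:3]=[NH:5].O[CH:6]=[CH2:4]`. In this step a carbon-carbon bond breaks, a carbon-nitrogen bond breaks, a carbon-carbon single bond becomes a double bond and a carbon-nitrogen single bond becomes a double bond; the steps of its class, steps that start from one molecule, taken from two public data sets and computed anew, all share this pattern of bonds between the same elements. For the class it counts which bonds change and which of them share an atom, nothing else in the molecule; no member has more than 9 non-hydrogen atoms. The reactant `O=[C:3]1[NH:5][CH2:4][C@@H:6]1O` is a four-membered lactam, its ring running from C3 through N5 and C4 to C6 and closing on C3. C3 is the carbonyl carbon, with its oxygen outside the ring. N5 is the ring nitrogen and bears one hydrogen. C4 is a methylene carbon. C6 bears a hydroxyl group and one hydrogen, and it is the single stereocentre of the molecule. C6-C3 joins the carbonyl carbon to the carbon with the hydroxyl group; C4-N5 joins the methylene carbon to the nitrogen. These two bonds share no atom, and each of the four ring atoms stands in exactly one of them. The ring opens at both, and one molecule becomes two. One product, `[NH:5]=[C:3]=O`, is isocyanic acid: C3 stands in the middle of a chain of three heavy atoms, double-bonded to oxygen and to N5, which bears one hydrogen. The other, `[CH2:4]=[CH:6]O`, is vinyl alcohol, with a new double bond C6-C4: C6 bears the hydroxyl group and one hydrogen, C4 two hydrogens, and the stereocentre is gone. The two barriers are taken from the minimum at the reactant end of the path; one level serves throughout, B3LYP-D3(BJ)/def2-SVP in the gas phase, for geometries and harmonic frequencies too; in this class one molecule passes through the saddle point. A barrier with zero-point energy is the electronic barrier plus the change in the energy that vibrations retain at absolute zero. In electronic energy the barrier is 50.1 kcal/mol, with zero-point energy 47.5 kcal/mol: this step's correction comes to -2.6 kcal/mol. In the 77 steps counted for this class the median correction is -3.1 kcal/mol, four in five from -3.9 kcal/mol to -1.9 kcal/mol; this step's correction lies inside that range. An estimate for a further step of the class: its electronic barrier with 3.1 kcal/mol taken off, give or take 1.2 kcal/mol; at least four counted steps in five bear that out. Here: 47.0 kcal/mol with the median correction, 47.5 kcal/mol by the calculation: 0.5 kcal/mol apart, inside the margin.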